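Notes on one step, for later. The forecaster saw the structures, the bonds that change, the level, the medium and what was asked; it saw no number from the calculation.

The step as drawn: `[H]/N=[CH:2]\CC[NH:6][C:7](=O)O>>[H]/N=[C:2](\CC[NH2:6])[C:7](=O)O`.

Reading it off the drawing: C2 is the imine carbon and carries H2. Two methylene groups link C2 to N6, and N6 carries C7, the carbon of the carbamic acid group. On the product side C7 is bonded to C2 and the former H2 is bonded to N6. So C7-C2 forms, N6-H2 forms, C2-H2 breaks and C7-N6 breaks. The imine nitrogen, the two methylene groups and the two oxygens of the acid group keep their bonds. At the transition state the reacting atoms C2, H2, N6 and C7 form a ring of four atoms.

The forecaster reasoned that all four changes would come at once. It reasoned that the imine carbon would have no lone-pair nucleophilicity of its own to attack C7. The forecaster expected H2 to pass through an awkward three-center arrangement. It expected a barrier beyond those of ordinary polar steps because no acid or base would assist. At the saddle point the forecaster pictured the forming carbon-carbon bond stretched but clearly interacting. The forecaster pictured H2 about midway between C2 and N6 and inferred the nitrogen-hydrogen distance from that. It reasoned that nearly thermoneutral energetics and synchronous bond reorganisation would make the transition state central.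

Now the calculation. For the energies: energies are given in electronic energy at ωB97M-V/def2-TZVP//B3LYP-D3(BJ)/def2-SVP in the gas phase, unless something else is named, and a barrier is counted from the minimum at the reactant end of the path.

The height of the climb comes first. In the calculation, with the saddle point and the minima on both sides kept as optimised at B3LYP-D3(BJ)/def2-SVP, the barrier in electronic energy above the minimum at the reactant end of the path in the gas phase comes to 92.9 kcal/mol at B3LYP-D3(BJ)/def2-SVP, 95.2 kcal/mol at M06-2X/def2-TZVP and 93.8 kcal/mol at ωB97M-V/def2-TZVP. The blind forecast of 75.0 kcal/mol for the barrier in electronic energy above the minimum at the reactant end of the path at ωB97M-V/def2-TZVP//B3LYP-D3(BJ)/def2-SVP in the gas phase came out 18.8 kcal/mol too low.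

Next the saddle point itself. The computed structure has a single imaginary frequency of 1440i cm-1.

Then the forming carbon-carbon bond. The optimised structures have C7-C2 at 1.51 Å at the product end of the path and C7-C2 at 2.27 Å at the transition state. The forecast of 2.10 Å for C7-C2 came out 0.17 Å too short.

The forming bond to hydrogen comes next. Here the computed geometries give N6-H2 at 1.02 Å at the product end of the path and N6-H2 at 1.15 Å at the transition state. The forecast of 1.40 Å for N6-H2 came out 0.25 Å too long.

The two breaking bonds complete the geometry. The path starts with C2-H2 at 1.11 Å at the reactant end of the path and C7-N6 at 1.36 Å. The saddle point then has C2-H2 at 1.66 Å at the transition state and C7-N6 at 1.52 Å.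

Now the electrons. For bond orders and charges, by bond order is meant the Wiberg bond order in the IAO basis, by charge the IAO charge, at B3LYP-D3(BJ)/def2-SVP. The migrating hydrogen appears as H2 with a charge of 0.12 e at the reactant end of the path and H2 with a charge of 0.27 e at the transition state. The carbon that it leaves appears as C2 with a charge of 0.05 e at the reactant end of the path and C2 with a charge of -0.14 e at the transition state. Of the two forming bonds, the bond order of N6-H2 at the transition state, 0.59, is larger than that of C7-C2, 0.24. Of the two breaking bonds, the bond order of C2-H2 at the transition state, 0.23, is smaller than that of C7-N6, 0.83.

The motion at the saddle point is next. Of the stretching of the four forming and breaking bonds in the imaginary mode, C2-H2 makes up 71%. Of the stretching of the four forming and breaking bonds in the imaginary mode, N6-H2 makes up 28%. Along the path C2-H2 and N6-H2 change together, and along the path C2-H2 changes before C7-N6. Along the path the bonds change in one stage.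

Last, how far each bond has come. C2-H2 stands at 75% of its change in bond order at the transition state, and N6-H2 stands at 63% of its change in bond order. C7-N6 stands at 31% of its change in bond order, and C7-C2 stands at 25% of its change in bond order. The forecast of synchronous bond reorganisation does not hold: the bonds to H2 have come further than those to C7. On average the four forming and breaking bonds stand at 48% of their change in bond order. The blind forecast that the transition state would be central holds: this is a central transition state.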